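`[CH2:2]=[O+:1][O-:9].O=C/[CH:5]=[CH:8]/c1ccco1>>O=C[C@H:5]1[O:9][O:1][CH2:2][C@@H:8]1c1ccco1`

`[CH2:2]=[O+:1][O-:9].CC/[CH:8]=[CH:5]/C=O>>CC[C@@H:8]1[CH2:2][O:1][O:9][C@H:5]1C=O`

The pair shown is made of two reactions of a single class: each time, from left to right as drawn, a 1,3-dipolar cycloaddition of a carbonyl oxide to an alkene.

The single change between the two reactions lies on C8: the 2-furyl member carries a 2-furyl group there, the ethyl member an ethyl group. On the left-hand side of each reaction stand two separate molecules. One is the carbonyl oxide, in which the central oxygen O1 is doubly bonded to the methylene carbon C2 and singly bonded to the terminal oxygen O9, with a positive formal charge on O1 and a negative one on O9. The other is an alkene with the double bond C8-C5, whose carbon C5 bears a formyl group. On the right-hand side of each reaction stands one molecule, a five-membered ring of the atoms C5, O9, O1, C2 and C8. The right-hand side has two bonds that the left-hand side lacks: C2-C8 forms and O9-C5 forms. C2-O1 drops to a single bond, C8-C5 drops to a single bond, and the formal charges are gone. The changed group is bonded directly to C8 on both sides. C8 is an alkene carbon on the left and a ring carbon on the right, and its own bonds change: it is one end of both C2-C8 and C8-C5.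

The level B3LYP-D3(BJ)/def2-SVP and electronic energy are common to the four reaction energies; a reaction energy is, for both members, the difference between the separate, relaxed molecules of the two sides, left-hand side subtracted from right-hand side; lower means more negative or less positive, and a lower member is named only where the two differ by more than 1.0 kcal/mol; reactants and products keep their gas-phase structures, and the solvent model is applied to these in a single-point calculation. The 2-furyl member has a reaction energy of -56.6 kcal/mol in the gas phase, the ethyl member one of -62.2 kcal/mol, so that the ethyl member lies 5.6 kcal/mol lower. Taken in a conductor-like polarizable continuum model of acetonitrile, the reaction energy is -49.8 kcal/mol in the 2-furyl member's case and -56.1 kcal/mol in the ethyl member's; the difference comes to 6.3 kcal/mol, and the lower value belongs to the ethyl member. Subtracting the 2-furyl member's reaction energy from the ethyl member's gives the energy of a formal exchange: the ethyl member's reaction forwards, the 2-furyl member's backwards. The step from the gas phase to the conductor-like model of acetonitrile changes the reaction energy of the 2-furyl member by +6.8 kcal/mol and that of the ethyl member by +6.1 kcal/mol; that takes the difference from -5.6 kcal/mol to -6.3 kcal/mol: a change of 0.7 kcal/mol. For 196 counted pairs from 175 reactions of the class, signs aside, the median is 4.6 kcal/mol for a reaction energy's shift and 0.6 kcal/mol for a difference's change, and 1.1 kcal/mol bounds the change in eight pairs out of ten; ranking is possible in the gas phase for 136 pairs: in the conductor-like model of acetonitrile the ranking comes out the same in 127, opposite in none, too close to call in 9; this pair was itself counted for the class. For one more pair from the class, no correction is applied: the difference in the gas phase is taken over in the conductor-like model of acetonitrile, and eight times out of ten that misses by 1.1 kcal/mol or less; the lower member stays the lower in 127 of 136 pairs that can be ranked; a difference changes by 0.6 kcal/mol in the median, a reaction energy on its own shifts by 4.6 kcal/mol: at least twice as much; the 1.1 kcal/mol reflects how the differences scatter, not how accurate the continuum model is. The rule, applied to this pair, misses by 0.7 kcal/mol, within the 1.1 kcal/mol allowed; in the gas phase as in the conductor-like model of acetonitrile, the lower reaction energy belongs to the ethyl member.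

How often such an estimate holds was counted on some computed cases of the class; for further cases it may hold less often.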